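Let us start with what the forecaster could see, and what not. It had the drawn structures, the list of bonds that change, the method and the medium. It had no energy, no length and no bond order from the calculation. The two molecules go on the board like this: partner A is `O=[CH:2][CH2:7]O`, which bears C2 and C7, and partner B is `[CH2:8]=[CH:4]OC`, which bears C4 and C8. In partner A the aldehyde carbon C2 is joined to C7, the methylene carbon that carries the hydroxyl group. In partner B the carbon C4 carries the methoxy group and C8 is the terminal methylene end of the double bond. The product is `CO[CH:4]([CH2:7]O)[CH2:8][CH:2]=O`, and we read the changes off it. C7-C2 breaks. C2-C8 forms, and C7-C4 forms as well. The alkene unit therefore ends up between the two carbons that were neighbours in partner A, and the reacting atoms C2, C7, C4 and C8 make a ring of four at the saddle point.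

Now the reasoning from the structures alone. The forecaster pictured an attack of C8 on the aldehyde carbon C2, coupled with a shift of the hydroxymethyl group from C2 to C4. It reasoned that the methoxy group would steady positive character on C4. The forecaster judged the hydroxymethyl group a poor migrating group, so the shift was expected to be the costly part. It argued that moving a saturated carbon between two centres, with charge separation in the gas phase, should cost more than a typical cycloaddition and less than a plain homolysis. For the geometry, the forecaster thought that the migration would trail the attack. The breaking bond to C7 was therefore expected to be clearly stretched, and the new bond to C7 was expected to be still long. With the three bonds at such different stages, the forecaster concluded that the transition state would be central.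

We turn to the optimised saddle point and take the geometry bond by bond. The vibrational analysis has a single imaginary frequency of 631i cm-1, and C7-C2 makes up 74% of the stretching of the three forming and breaking bonds in the imaginary mode. For the new bond of the migrating carbon the structure shows C7-C4 measuring 2.42 Å at the transition state. On that distance, the forecast of 2.20 Å for C7-C4 came out 0.22 Å too short. The old bond of the same carbon comes next, and here we find C7-C2 measuring 1.51 Å at the reactant end of the path and C7-C2 measuring 1.95 Å at the transition state. The forecast of 2.05 Å for C7-C2 came out 0.10 Å too long, which counts as a hit. The third bond closes the list of lengths: C2-C8 at the transition state, 1.60 Å, is shorter than C7-C2, 1.95 Å.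

How far has each bond come? A word on definitions before we answer: the bond orders are of Wiberg's kind, in the IAO basis and the charges are IAO charges, at B3LYP-D3(BJ)/def2-SVP. In these terms C2-C8 stands at 80% of its change in bond order at the transition state, while C7-C4 stands at 20% of its change in bond order. For the bond that breaks, C7-C2 stands at 44% of its change in bond order. Over the set, the three forming and breaking bonds have made 48% of their change in bond order on average. As to where the saddle point lies on the path, the blind forecast that the transition state would be central holds: this is a central transition state.

What remains is the height of the climb. The convention goes on the board once: energies are given in electronic energy at ωB97M-V/def2-TZVP//B3LYP-D3(BJ)/def2-SVP in the gas phase, unless something else is named, and a barrier is counted from the complex of the two partners. Splitting the cost between the molecules, the 62.5 kcal/mol of electronic energy to distort partner A, the 19.4 kcal/mol of electronic energy to distort partner B and the electronic interaction energy of -31.0 kcal/mol between them add up to the barrier of 50.9 kcal/mol in electronic energy above the separated molecules at B3LYP-D3(BJ)/def2-SVP in the gas phase. Between the two ends the calculation has a -15.2 kcal/mol reaction energy in electronic energy between the minima at the two ends of the path at ωB97M-V/def2-TZVP//B3LYP-D3(BJ)/def2-SVP in the gas phase. For the climb itself we get a barrier of 60.3 kcal/mol in electronic energy above the complex of the two partners at ωB97M-V/def2-TZVP//B3LYP-D3(BJ)/def2-SVP in the gas phase. Against that value, the blind forecast of 45.0 kcal/mol for the barrier in electronic energy above the complex of the two partners at ωB97M-V/def2-TZVP//B3LYP-D3(BJ)/def2-SVP in the gas phase came out 15.3 kcal/mol too low.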